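`C[C:2]([CH3:8])=[C:5](C)[N-:10][N+:6]#[C:9]c1ccoc1`

H8-C9 has to be made and H8-C8 has to be broken in `C[C:2]([CH3:8])=[C:5](C)[N-:10][N+:6]#[C:9]c1ccoc1>>C[C:2](=[CH2:8])/[C:5](C)=[N:10]\[N:6]=[CH:9]\c1ccoc1`. On the left, H8 sits on C8, a methyl carbon attached to C2. C2 carries a second methyl group and is double-bonded to C5, which carries a third methyl group and N10. N10 bears a formal negative charge and is joined to N6, which bears a formal positive charge and is triple-bonded to C9. C9 carries a furan ring. On the right, the former H8 sits on C9, C8 is a methylene end, and no formal charge remains.

The drawing gives a chain of six atoms: C8, C2, C5, N10, N6, C9. C8 holds three hydrogens on the left and two on the right; C9 holds none on the left and one on the right, the former H8. Along the chain, C8-C2 rises to a double bond, C2-C5 drops to a single bond, C5-N10 rises to a double bond and N6-C9 drops to a double bond. The furan ring and the two remaining methyl groups are drawn alike on both sides.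

The step drawn here, read from left to right, is a [1,6] shift of hydrogen from a methyl group, cis to the dipole on the far carbon of the vinyl group, to the nitrile carbon of an N-vinyl nitrile imine, giving an azine. This shift is one of two rival steps of this nitrile imine, and this calculation does not show it to beat the other, ring closure to a 4H-pyrazole.

H8 is the atom to follow from C8 to C9, the two ends of that chain, and two conventions apply to what comes next. Here the level is B3LYP-D3(BJ)/def2-SVP in the gas phase, energies are told in electronic energy and a barrier is measured from the minimum at the reactant end of the path, save where something else is named. By bond order is meant the Wiberg bond order in the IAO basis.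

What lengths and bond orders do H8-C9 and H8-C8 have near the start of the stretch? Once 4% of the stretch of the path in which the bonds change lies behind, the electronic energy at B3LYP-D3(BJ)/def2-SVP in the gas phase has come to 9.6 kcal/mol above the minimum at the reactant end of the path; H8-C9 measures 2.00 Å (bond order 0.05), H8-C8 measures 1.11 Å (0.89).

How high is the barrier to moving H8 from C8 to C9? The calculation finds a barrier that comes to 19.2 kcal/mol in electronic energy above the minimum at the reactant end of the path at B3LYP-D3(BJ)/def2-SVP in the gas phase. Beside it stands a barrier that comes to 22.2 kcal/mol in electronic energy above the minimum at the reactant end of the path at ωB97M-V/def2-TZVP//B3LYP-D3(BJ)/def2-SVP in the gas phase.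

Where does the transition state for this move of H8 lie? The transition state comes at 50% of the stretch of the path in which the bonds change. Judged by how far the bond changes have come at the transition state, 45% on average (under 40% early, over 60% late), the transition state is central; the per cent of the stretch says where it lies on the way, which is another measure. Along the path the bonds change in one stage.

The atoms to read there are again H8, C8 and C9, with H8-C9 and H8-C8 as the two bonds in play. Once 50% of the stretch of the path in which the bonds change lies behind, the electronic energy at B3LYP-D3(BJ)/def2-SVP in the gas phase has come to 19.2 kcal/mol above the minimum at the reactant end of the path; H8-C9 measures 1.40 Å (bond order 0.41), H8-C8 measures 1.33 Å (0.51).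

At 50% of that stretch the path is not yet at its end: the energy there lies 43.7 kcal/mol above the minimum at the product end of the path. The step has a reaction energy that comes to -24.5 kcal/mol in electronic energy between the minima at the two ends of the path at B3LYP-D3(BJ)/def2-SVP in the gas phase.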